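Look at the reactant `O[C:7]1=[CH:2][C:3](=[O:4])[CH2:6]O1` with me and read what sits on the reacting atoms. It is a ring of five atoms. C7 carries a hydroxyl group and the ring oxygen, and it is drawn with a double bond to C2. C2 is joined to C3, the carbonyl carbon, whose oxygen is O4. C6 is a methylene group that stands between C3 and the ring oxygen. Now look at the product `O[C:7]1([CH:2]=[C:3]=[O:4])O[CH2:6]1`. What has to happen? C6-C3 breaks and C6-C7 forms. C6 keeps its bond to the ring oxygen, so a ring of three atoms closes from C7, that oxygen and C6. C7-C2 drops to a single bond, and C3-C2 rises to a double bond, so C2, C3 and O4 end as a chain of two double bonds outside the small ring. The reacting atoms C6, C3, C2 and C7 make up a ring of four atoms at the transition state.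

What would you say from the structures alone? A forecaster who saw no number tried it. The forecaster reasoned that the reactant is stabilised by conjugation between its oxygen groups and the carbonyl group. It reasoned that the product gives up this conjugation for a small ring and a cumulated chain. The forecaster concluded that the product should lie high above the reactant, so the transition state should be late. The forecaster pictured the bond beside the carbonyl group as the weak link, which should give way first. It thought that the freed methylene carbon would swing over to C7 only afterwards, so that the path would run in two stages. The barrier was expected to be very high.

Now walk along the path. Two conventions before any number: what follows is electronic energy at B3LYP-D3(BJ)/def2-SVP in the gas phase wherever nothing else is named, with each barrier counted from the minimum at the reactant end of the path; and bond orders are Wiberg bond orders in the IAO basis and charges are IAO charges.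

Where do the two carbon-carbon contacts of C6 stand at the beginning of the stretch? The calculation gives this much: 2% into the stretch of the path in which the bonds change, the electronic energy at B3LYP-D3(BJ)/def2-SVP in the gas phase stands at 31.8 kcal/mol above the minimum at the reactant end of the path; C6-C7 is 2.13 Å long (bond order 0.02), C6-C3 is 1.74 Å long (0.84).

Keep your eye on the same two distances, and move on to a point beyond the top. There, 73% into that stretch the energy stands at 73.8 kcal/mol; C6-C7 is 1.75 Å long (bond order 0.63), C6-C3 is 2.30 Å long (0.16).

Where is the top itself? According to the calculation, the transition state comes at 61% of the stretch of the path in which the bonds change. On its position: the blind forecast that the transition state would be late does not hold: judged by how far the bond changes have come, the transition state is central.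

How do the two bonds share the stretch? In the calculation C6-C3 reaches half of its change at 47% of the stretch of the path in which the bonds change, and C6-C7 reaches half of its change at 63% of that stretch. On the sequence: the blind forecast that C6-C3 would change before C6-C7 along the path has the numbers leaning in its favour: they put C6-C3 ahead, though not by enough on every measure for a firm call. On the shape of the path: the forecast that the path would run in two stages does not hold: along the path the bonds change in one stage.

How high is the climb? The calculation gives a barrier of 76.5 kcal/mol in electronic energy above the minimum at the reactant end of the path at B3LYP-D3(BJ)/def2-SVP in the gas phase. On the same geometries the second method gives a barrier of 76.2 kcal/mol in electronic energy above the minimum at the reactant end of the path at ωB97M-V/def2-TZVP//B3LYP-D3(BJ)/def2-SVP in the gas phase. As for the height, the blind forecast of 52.0 kcal/mol for the barrier in electronic energy above the minimum at the reactant end of the path at B3LYP-D3(BJ)/def2-SVP in the gas phase came out 24.5 kcal/mol too low.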